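Which bonds have to be made and broken, between which labelled atoms, in the step `C1COC([C:2]#[N+:5][S-:3])O1.CS[CH:8]=[CH2:6]>>CS[C@@H:8]1[S:3][N:5]=[C:2](C2OCCO2)[CH2:6]1`? As drawn, from left to right, this step is a 1,3-dipolar cycloaddition of a nitrile sulfide to an alkene.

C2-C6 and S3-C8 are the new bonds on the product side, and no link between two atoms is gone. C2-N5, a triple bond on the left, drops to a double bond. C6-C8, the double bond of the alkene, drops to a single bond. The nitrile sulfide joins its atoms in the order C2, N5, S3, with a formal positive charge on N5 and a formal negative charge on S3. C2 bears a cyclic acetal, attached through the carbon that carries both oxygens and one hydrogen. That acetal is a five-membered ring of three carbons and two oxygens. The alkene is methyl vinyl sulfide: C8 bears one hydrogen and the sulfur of the methylthio group, and C6 is a methylene end. The product is a single molecule with no formal charges, built on a five-membered ring of one sulfur, one nitrogen and three carbons. Its ring atoms run S3, N5, C2, C6, C8. C8 is a stereocentre, drawn with one defined configuration.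

The energies are electronic, in the gas phase; by reaction energy is meant the difference between the separate, relaxed molecules of the two sides; the geometries come from B3LYP-D3(BJ)/def2-SVP and stay the same at both levels. The reaction energy of this step is -53.0 kcal/mol at M06-2X/def2-TZVP, -58.5 kcal/mol at ωB97M-V/def2-TZVP, a shift of -5.5 kcal/mol. For this class (792 counted steps), the shift has its median at -6.0 kcal/mol; -6.6 kcal/mol to -5.3 kcal/mol holds eight of ten; among those counted, this step lies inside that span. On a further step of the class, take 6.0 kcal/mol off its reaction energy at M06-2X/def2-TZVP to estimate the one at ωB97M-V/def2-TZVP, usually to within 0.7 kcal/mol (how far the span above reaches from its median); it is the shift's spread that the margin measures: how near either level comes to the true value is another matter. Worked on this step, -53.0 kcal/mol less 6.0 kcal/mol makes -59.0 kcal/mol, where ωB97M-V/def2-TZVP gives -58.5 kcal/mol, 0.5 kcal/mol away, inside the margin.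

How often such an estimate holds was counted on some computed cases of the class; for further cases it may hold less often.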